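`COc1ccc([N:3]2[CH2:2][C:8](C)(C)[C:7]2=O)cc1>>COc1ccc([N:3]=[C:7]=O)cc1.C[C:8](C)=[CH2:2]`

`C[C:8]1(C)[CH2:2][N:3](c2cccc([N+](=O)[O-])c2)[C:7]1=O>>C[C:8](C)=[CH2:2].O=[N+]([O-])c1cccc([N:3]=[C:7]=O)c1`

The two reactions drawn here belong to one class: read from left to right, each is a [2+2] cycloreversion of a beta-lactam to an alkene and an isocyanate.

Same in the 4-methoxyphenyl member and the 3-nitrophenyl member: the reactant is a four-membered lactam ring, running N3, C2, C8, C7 and back to N3. C2 is a ring methylene. C8 is a ring carbon carrying two methyl groups and no hydrogen. C7 is the carbonyl carbon, and N3 is the amide nitrogen, bonded to C7, to C2 and to an aryl group.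

Two bonds break, on opposite sides of the ring: C8-C7 and C2-N3. C8-C2 rises to a double bond. N3-C7 rises to a double bond as well.

The one change between the members is the aryl group on N3, so the varied group is attached directly to an atom that loses a bond. In the 4-methoxyphenyl member, a methoxy group stands para to the ring carbon bonded to N3. In the 3-nitrophenyl member, a nitro group stands meta to that carbon. In each case, the substituent itself is further off, out on the benzene ring, and no bond of that ring is among those that break.

The products are an alkene and an aryl isocyanate. The alkene is the same for both members, with its two methyl groups on C8 and a methylene end at C2. The isocyanate keeps the aryl group on N3, with C7 still carrying its oxygen.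

Which barrier is the lower is said only for gaps over 1.0 kcal/mol; the two barriers have the same kind of zero: the reactant at its lowest located minimum; the geometries come from the gas phase for both media; the kind of energy and the level stay the same throughout: electronic energy, at B3LYP-D3(BJ)/def2-SVP.

The 4-methoxyphenyl member comes to a barrier of 55.3 kcal/mol in the gas phase, the 3-nitrophenyl member to one of 57.1 kcal/mol; the 4-methoxyphenyl member's is the lower by 1.8 kcal/mol.

For the 4-methoxyphenyl member the barrier in a conductor-like polarizable continuum model of acetonitrile is 54.6 kcal/mol, for the 3-nitrophenyl member it is 57.1 kcal/mol: the 4-methoxyphenyl member has the lower barrier, by 2.5 kcal/mol.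

Going from the gas phase to the conductor-like model of acetonitrile, the barrier of the 4-methoxyphenyl member moves by -0.7 kcal/mol, that of the 3-nitrophenyl member by 0.0 kcal/mol; with its sign, as the 3-nitrophenyl member's barrier less the 4-methoxyphenyl member's, the gap reads +1.8 kcal/mol and then +2.5 kcal/mol: a move of 0.7 kcal/mol.

Over 41 counted pairs, made of 32 reactions of this class, a barrier's move has a median size of 0.7 kcal/mol, a gap's move one of 0.9 kcal/mol, and eight of ten gaps move by no more than 1.3 kcal/mol; the order that is called in the gas phase, in 12 pairs, stands in the conductor-like model of acetonitrile in 12, is turned round in none and is too close to call in none; the class's count takes in this pair too.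

As for a further pair of this class, the gap in the gas phase carries over to the conductor-like model of acetonitrile as it is, within 1.3 kcal/mol in eight cases of ten; a barrier by itself moves by 0.7 kcal/mol in the median, no further than a gap (0.9 kcal/mol); how true the continuum model is lies outside these numbers.

Worked on this pair: a move of 0.7 kcal/mol, within the allowance of 1.3 kcal/mol; the order of the two holds, with the 4-methoxyphenyl member the lower in the gas phase as in the conductor-like model of acetonitrile.

How often such an estimate holds was counted on some computed cases of the class; for further cases it may hold less often.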